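Which bonds change in the step `C[N+:8](C)([O-:3])[CH2:6]/[CH:4]=[CH:1]/C1OCCO1>>C[N:8](C)[O:3][C@@H:1](C1OCCO1)[CH:4]=[CH2:6]`, and what barrier does it have?

C1-O3 has to form and C6-N8 has to break. As drawn, from left to right, this step is a [2,3]-Meisenheimer rearrangement of an allylic amine oxide.

The reactant is a neutral molecule with two formal charges. N8 bears the positive charge and three carbon substituents, two methyl groups and the methylene carbon C6, while O3, bonded to N8 alone, bears the negative charge. C6 is bonded to C4, and C4 is joined by a trans double bond to C1. C1 bears one hydrogen and a five-membered ring with two oxygen atoms, attached through the ring carbon that stands between those oxygens.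

In the product, O3 is bonded to both N8 and C1, and the molecule has no formal charges. C1-C4 drops to a single bond, and C4-C6 rises to a double bond. C6 is a terminal methylene carbon in the product. C1 now bears O3, C4, the ring carbon and one hydrogen, four different substituents, and is drawn as a stereocentre.

The zero of every barrier is the reactant at its lowest located minimum; all barriers rest on electronic energies from B3LYP-D3(BJ)/def2-SVP; a solvent model enters by single points alone, on the geometries optimised in the gas phase. This step's barrier is 9.0 kcal/mol in the gas phase and 12.1 kcal/mol in a conductor-like polarizable continuum model of toluene; the shift with the change of medium is +3.1 kcal/mol. In the class as counted, 91 steps, a median shift of +2.4 kcal/mol is found, and a span of +1.1 kcal/mol to +3.1 kcal/mol for eight of ten; this step, itself counted, lies at the upper edge of that span. When a further step of the class is taken up, the estimate of the barrier in the conductor-like model of toluene is the value in the gas phase plus 2.4 kcal/mol; the margin on that is 1.3 kcal/mol (so far does the span reach from its median); no error of a continuum model is in that margin, only the spread of the shift; the margin of this class is larger than half of its median shift (1.3 kcal/mol against 2.4 kcal/mol): in eight of ten counted steps the barrier shifts the same way, by +1.1 kcal/mol at one end and +3.1 kcal/mol at the other, so the class gives the direction and not the size. With this step's own numbers the rule reads 9.0 kcal/mol plus 2.4 kcal/mol, or 11.4 kcal/mol, beside 12.1 kcal/mol computed in the conductor-like model of toluene, a distance of 0.7 kcal/mol, inside the margin; with nothing added the gap would be 3.1 kcal/mol. With the geometries unchanged, a better level, ωB97M-V/def2-TZVP, gives this step a gas-phase barrier of 19.7 kcal/mol.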